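The bonds to make and to break are named by the atom labels of this drawing: `O=c1o[cH:9][cH:5][cH:3][cH:1]1.NC(=O)[CH:7]=[CH2:6]>>NC(=O)[C@@H:7]1[C@@H:9]2OC(=O)[C@@H:1]([CH:3]=[CH:5]2)[CH2:6]1`

The step drawn here, read from left to right, is a Diels-Alder reaction of a 2-pyrone with an alkene.

What stands on each side? On the left are two molecules. The pyrone `O=c1[cH:1][cH:3][cH:5][cH:9]o1` is a six-membered ring of five carbons and one oxygen, with a carbonyl group on one of the ring carbons. Its carbons C1, C3, C5 and C9 form a chain of alternating double and single bonds. The alkene `[CH2:6]=[CH:7]C(N)=O` has its double bond between C6 and C7. On the right is one molecule, the bicycle `NC(=O)[C@H]1C[C@@H]2C=C[C@H]1OC2=O`.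

Which bonds are new? C1-C6 forms, and C9-C7 forms. The two ends of the pyrone's chain are thereby tied to the two carbons of the alkene. C1 and C9 become bridgeheads, joined by three bridges of two atoms each: C3 and C5, C6 and C7, and the carbonyl carbon with the ring oxygen.

Which bonds are lost? The drawing has no bond that breaks outright. C6-C7 drops to a single bond, as do C1-C3 and C5-C9, while C3-C5 rises to a double bond.

What sits at the reacting atoms? C9 carries the ring oxygen, and C1 carries the ring's carbonyl carbon. C7 carries the primary amide group, and C6 is a methylene end. In the product as drawn, C1, C7 and C9 are stereocentres.

Geometries, harmonic frequencies and energies are all computed at B3LYP-D3(BJ)/def2-SVP in the gas phase; throughout this class two molecules become one; the two reaction energies told here are taken between the separate, relaxed molecules of the two sides, as the product side's energy less the reactant side's; free energies are for ideal gases at 298.15 K, each species at 1 atm.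

In electronic energy the reaction energy is -26.9 kcal/mol, in free energy -7.8 kcal/mol: this step's correction comes to +19.1 kcal/mol.

+15.4 kcal/mol is the entropy term by itself: two freely moving molecules have become one, which trades translation and rotation for vibration; the rest of the correction, +3.7 kcal/mol, is zero-point energy and thermal enthalpy.

Taking every class together, over 22,021 computed steps in which two molecules become one, none larger than 28 non-hydrogen atoms, around a median of +18.1 kcal/mol, four in five of the corrections lie from +16.1 kcal/mol to +19.7 kcal/mol; without a class to go by, the estimate is the electronic reaction energy plus 18.1 kcal/mol, give or take 2.0 kcal/mol. The margin is too narrow for some kinds of joining, though, whose correction is only about 15 kcal/mol.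

+18.8 kcal/mol is the median correction of 317 counted steps of this one class; four in five of them lie from +18.1 kcal/mol to +19.5 kcal/mol; this step's own correction lies inside that range.

To estimate the reaction energy in free energy of a further step of this class, add 18.8 kcal/mol to its electronic reaction energy and allow 0.7 kcal/mol, that range's farthest reach from its median; a margin here is on the correction alone, not on the reaction energy's own accuracy.

For this step the count of molecules alone leads to -8.8 kcal/mol, the calculation to -7.8 kcal/mol: a gap of 1.0 kcal/mol, inside the count's margin of 2.0 kcal/mol.

By the class's median, -26.9 kcal/mol plus 18.8 kcal/mol, the estimate for this step is -8.1 kcal/mol: a gap of 0.3 kcal/mol to the computed -7.8 kcal/mol, inside the class's margin of 0.7 kcal/mol; of the two the class's rule lands nearer.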